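`C[C:4](=O)[C:3]1(C)[CH:7]=[CH:8][CH:9]=[CH:5]1>>C[C:4](=O)[C@@H:7]1[C:3](C)=[CH:5][CH:9]=[CH:8]1`

`COC(=O)C[C:3]1([C:4](C)=O)[CH:7]=[CH:8][CH:9]=[CH:5]1>>COC(=O)C[C:3]1=[CH:5][CH:9]=[CH:8][C@@H:7]1[C:4](C)=O`

Read from left to right, both reactions drawn here are of one class: each is a [1,5]-sigmatropic shift of an acyl group around a cyclopentadiene ring.

The single change between the two structures lies on C3: the methyl member carries a methyl group there, and the (methoxycarbonyl)methyl member carries a (methoxycarbonyl)methyl group, a methylene linked to an ester group. In each member the reactant is a five-membered cyclopentadiene ring with an acetyl group and the varied group on its one saturated carbon. That carbon is C3, and the acetyl group is attached to it through the carbonyl carbon C4. The ring neighbours of C3 are C7 and C5, and the ring double bonds of the reactant are C7-C8 and C9-C5. In both members the C4-C7 bond forms and the C4-C3 bond breaks, so the acetyl group passes from C3 to its neighbour C7. C3-C5 and C8-C9 each rise to a double bond, and C7-C8 and C9-C5 each drop to a single bond. The varied group stands directly on C3, an atom that loses its bond to C4, and it stays attached there. Each product is again a cyclopentadiene: C7 is saturated and bears one hydrogen and the acetyl group, and C3 is a doubly bonded ring carbon that bears the varied group.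

Either member's barrier starts from the reactant at its lowest located minimum; each structure is the one optimised in the gas phase, with the solvent model added by a single-point calculation; electronic energy and the level B3LYP-D3(BJ)/def2-SVP apply to every barrier here; two barriers that lie 1.0 kcal/mol or less apart count as too close to call.

The methyl member's barrier stands at 19.1 kcal/mol and the (methoxycarbonyl)methyl member's at 20.3 kcal/mol in the gas phase, a gap of 1.2 kcal/mol with the methyl member as the lower.

In a conductor-like polarizable continuum model of acetonitrile, the methyl member has a barrier of 19.9 kcal/mol and the (methoxycarbonyl)methyl member one of 20.7 kcal/mol; the gap, 0.8 kcal/mol, is too close to call.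

The change from the gas phase to the conductor-like model of acetonitrile moves the methyl member's barrier by +0.8 kcal/mol and the (methoxycarbonyl)methyl member's by +0.4 kcal/mol; the (methoxycarbonyl)methyl member's barrier less the methyl member's makes a gap of +1.2 kcal/mol before the change and of +0.8 kcal/mol after, a move of 0.4 kcal/mol.

Among 119 counted pairs that 98 reactions of the class form, by size, the median move is 0.4 kcal/mol for a barrier and 0.3 kcal/mol for a gap, and eight gaps of ten move by 0.7 kcal/mol or less; the order that is called in the gas phase, in 33 pairs, stands in the conductor-like model of acetonitrile in 28, is turned round in none and is too close to call in 5; this pair is one of those counted.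

As for a further pair of this class, take the gap in the gas phase as the estimate of the gap in the conductor-like model of acetonitrile, usually to within 0.7 kcal/mol; against a gap's 0.3 kcal/mol, a barrier's own median move is 0.4 kcal/mol: more, but not twice as much; how true the continuum model is lies outside these numbers.

The gap of this pair moves by 0.4 kcal/mol, which lies within the 0.7 kcal/mol that covers eight cases of ten; the pair's order, called in the gas phase, comes too close to call in the conductor-like model of acetonitrile.

How often such an estimate holds was counted on some computed cases of the class; for further cases it may hold less often.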